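`CC(=O)/[CH:5]=[N+:8](/C)[O-:6].c1cc([C:4]#[CH:7])co1`

Let us look at what sits where before anything moves. In the first molecule C5 carries an acetyl group and one hydrogen and is double-bonded to N8. N8 carries a methyl group and a formal positive charge, and it is joined to O6, which has a formal negative charge. In the second molecule C4 carries a furan ring, C7 carries a hydrogen, and a triple bond joins the two. Here is the whole step as we draw it on the board: `CC(=O)/[CH:5]=[N+:8](/C)[O-:6].c1cc([C:4]#[CH:7])co1>>CC(=O)[C@H:5]1[N:8](C)[O:6][CH:7]=[C:4]1c1ccoc1`. Two bonds form, C5-C4 and O6-C7, while C5-N8 drops to a single bond and C4-C7 drops to a double bond. The product holds a five-membered ring, with the furan ring on C4 and the acetyl group on C5.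

The step drawn here, read from left to right, is a 1,3-dipolar cycloaddition of a nitrone to an alkyne.

We take the climb first, and we begin with a blind reading of the structures. The forecaster reasoned that the acetyl group would pull electron density from C5. It reasoned that the furan ring would enrich the alkyne and that the alkyne would supply the electrons. The forecaster expected the furan ring to lose part of its conjugation with C4 on the way to the saddle point. The forecaster concluded that the barrier would sit a little above that of the simplest nitrone and alkyne. On the overall energy the forecaster reasoned that the triple bond would be released into a stable conjugated enol ether unit in the ring. It expected the lost conjugation between the acetyl group and the former dipole to trim that gain, with the step still strongly downhill.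

Now we need a number, and we fix our terms on the board. The setting, unless another is named: electronic energy, ωB97M-V/def2-TZVP//B3LYP-D3(BJ)/def2-SVP, the gas phase, with a barrier measured from the separated molecules. For this saddle point the calculation has a 12.3 kcal/mol barrier at ωB97M-V/def2-TZVP//B3LYP-D3(BJ)/def2-SVP in the gas phase, in electronic energy, above the separated molecules. The blind forecast of 18.0 kcal/mol for the barrier in electronic energy above the separated molecules at ωB97M-V/def2-TZVP//B3LYP-D3(BJ)/def2-SVP in the gas phase turned out 5.7 kcal/mol too high.

That is one number for the saddle point, and we can go through the others in turn. Zero-point energy is the vibrational energy that a molecule keeps even in its lowest state. With that term in place we write down a 13.3 kcal/mol barrier at ωB97M-V/def2-TZVP//B3LYP-D3(BJ)/def2-SVP in the gas phase, in electronic energy with zero-point energy, above the separated molecules. Enthalpy comes next, with a 12.9 kcal/mol barrier at ωB97M-V/def2-TZVP//B3LYP-D3(BJ)/def2-SVP in the gas phase, in enthalpy, above the separated molecules. Moving to free energy, we have a 26.5 kcal/mol barrier at ωB97M-V/def2-TZVP//B3LYP-D3(BJ)/def2-SVP in the gas phase, in free energy (harmonic, 1 atm), above the separated molecules. The treatment of the low modes brings us to a 27.1 kcal/mol barrier at ωB97M-V/def2-TZVP//B3LYP-D3(BJ)/def2-SVP in the gas phase, in free energy (low modes after Grimme, 1 atm), above the separated molecules. The standard state comes last, and there we note a 25.2 kcal/mol barrier at ωB97M-V/def2-TZVP//B3LYP-D3(BJ)/def2-SVP in the gas phase, in free energy (low modes after Grimme, 1 M), above the separated molecules.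

All of these count from the separated molecules. The two partners also form a complex, and from that minimum we read a 19.6 kcal/mol barrier at ωB97M-V/def2-TZVP//B3LYP-D3(BJ)/def2-SVP in the gas phase, in electronic energy, above the complex of the two partners. How far apart do the two zeros lie? Counted from the complex of the two partners the barrier in electronic energy at B3LYP-D3(BJ)/def2-SVP in the gas phase is 9.8 kcal/mol higher than counted from the separated molecules. The depth of the complex is no sharp number here: in a double-zeta basis close partners borrow each other's basis functions, and that lowers both the complex and the transition state by a few kcal/mol against the separated molecules.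

Let us finish with where the step leads. The path ends with a reaction energy of -43.3 kcal/mol at ωB97M-V/def2-TZVP//B3LYP-D3(BJ)/def2-SVP in the gas phase, in electronic energy, between the minima at the two ends of the path. We also have a reaction energy of -39.1 kcal/mol at B3LYP-D3(BJ)/def2-SVP in the gas phase, in electronic energy, between the minima at the two ends of the path. The relaxed molecules give a reaction energy of -50.5 kcal/mol at ωB97M-V/def2-TZVP//B3LYP-D3(BJ)/def2-SVP in the gas phase, in electronic energy, between the separate, relaxed molecules of the two sides. The blind forecast of -42.0 kcal/mol for the reaction energy in electronic energy between the separate, relaxed molecules of the two sides at ωB97M-V/def2-TZVP//B3LYP-D3(BJ)/def2-SVP in the gas phase turned out 8.5 kcal/mol too high.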